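How high is the barrier for a dimethylboryl group to shift onto a ring carbon that already carries a pentafluorophenyl group, set beside the barrier for a shift to the other ring neighbour?

The starting structure is `C[B:3](C)[C@H:9]1[CH:2]=[CH:7][CH:4]=[C:6]1c1c(F)c(F)c(F)c(F)c1F`, a five-membered carbon ring with two ring double bonds. Boron, B3, carries two methyl groups and is bonded to C9, a ring carbon that also holds a hydrogen. C9 has two ring neighbours, C6 and C2. C6 carries the pentafluorophenyl group and is double-bonded to C4. C2 carries a hydrogen and is double-bonded to C7. A single bond joins C4 and C7.

The fork lies in the atom that takes up boron. In both paths B3-C9 breaks, the methyl groups stay on boron, and the ring keeps its five carbons.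

One path is the shift onto the substituted carbon, `C[B:3](C)[C@H:9]1[CH:2]=[CH:7][CH:4]=[C:6]1c1c(F)c(F)c(F)c(F)c1F>>C[B:3](C)[C@@:6]1(c2c(F)c(F)c(F)c(F)c2F)[CH:9]=[CH:2][CH:7]=[CH:4]1`. Here B3-C6 forms. C9-C2 and C4-C7 rise to double bonds, while C6-C4 and C7-C2 drop to single bonds. The product, `C[B:3](C)[C:6]1(c2c(F)c(F)c(F)c(F)c2F)[CH:9]=[CH:2][CH:7]=[CH:4]1`, has boron and the pentafluorophenyl group on one ring carbon, C6, which holds no hydrogen.

The other path is the shift away from the group, `C[B:3](C)[C@H:9]1[CH:2]=[CH:7][CH:4]=[C:6]1c1c(F)c(F)c(F)c(F)c1F>>C[B:3](C)[C@@H:2]1[CH:9]=[C:6](c2c(F)c(F)c(F)c(F)c2F)[CH:4]=[CH:7]1`. Here B3-C2 forms. C9-C6 and C7-C4 rise to double bonds, while C2-C7 and C4-C6 drop to single bonds. In the product, `C[B:3](C)[C@H:2]1[CH:7]=[CH:4][C:6](c2c(F)c(F)c(F)c(F)c2F)=[CH:9]1`, boron stands on C2 beside a hydrogen, and C6 keeps the pentafluorophenyl group as a doubly bonded ring carbon. C9 keeps its hydrogen in both products, with a double bond to C2 on the one path and to C6 on the other.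

Progress along each path is read from bond orders, and bond orders are Wiberg bond orders in the IAO basis, at B3LYP-D3(BJ)/def2-SVP. How far has the new boron-carbon bond come at each saddle point? How high does each saddle point lie above the reactant that the two paths share? And how do the two products compare in energy?

Take the new bond to C6: B3-C6 has covered 68% of the way to its product bond order at the transition state of the shift onto the substituted carbon path. Turning to the new bond to C2, B3-C2 has covered 62% of the way to its product bond order at the transition state of the shift away from the group path. Set side by side, the two paths are about the same in the mean share of their change in bond order that the two forming and breaking bonds have made, the share of its change in bond order that B3-C9 has made and the synchronicity, all at the transition state.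

The heights of the two saddle points come next, and energies are given in electronic energy at ωB97M-V/def2-TZVP//B3LYP-D3(BJ)/def2-SVP in the gas phase, unless something else is named, and a barrier is counted from the reactant at its lowest located minimum. In the calculation, going from the shift away from the group path to the shift onto the substituted carbon path raises the barrier in electronic energy above the reactant at its lowest located minimum at ωB97M-V/def2-TZVP//B3LYP-D3(BJ)/def2-SVP in the gas phase by 2.3 kcal/mol, from 4.9 kcal/mol to 7.2 kcal/mol. The shift away from the group path is favoured over the shift onto the substituted carbon path, of the paths computed.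

The two products can be set beside each other as well: the reaction energy in electronic energy between the separate, relaxed molecules of the two sides at ωB97M-V/def2-TZVP//B3LYP-D3(BJ)/def2-SVP in the gas phase on the shift away from the group path, 2.2 kcal/mol, is lower than that on the shift onto the substituted carbon path, 4.9 kcal/mol. The two barriers also carry a second pair of values: the barrier in electronic energy above the reactant at its lowest located minimum at B3LYP-D3(BJ)/def2-SVP in the gas phase on the shift away from the group path, 6.4 kcal/mol, is lower than that on the shift onto the substituted carbon path, 9.8 kcal/mol.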